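Which bonds have to be made and broken in `c1ccc([C:4]([CH:10]=[C:3]=[O:7])=[O:1])cc1.CS[C:6]#[CH:9]>>CS[c:6]1[o:1][c:4](-c2ccccc2)[cH:10][c:3](=[O:7])[cH:9]1`?

As drawn, from left to right, this step is a [4+2] cycloaddition of an alpha-oxoketene with an alkyne to a 4H-pyran-4-one.

Two bonds form: O1-C6 and C3-C9. Each joins an atom of one reactant to an atom of the other, and no link between two atoms is severed outright.

What does each molecule bring to these bonds? The ketene `[O:7]=[C:3]=[CH:10][C:4](=[O:1])c1ccccc1` brings a chain of four atoms, O1, C4, C10 and C3. O1 is the ketone oxygen on C4, and C4 also carries the phenyl ring. C10 bears one hydrogen and stands between C4 and C3. C3 is the ketene carbon, with O7 as its oxygen. The alkyne `[CH:9]#[C:6]SC` brings the two carbons of its triple bond: C6 carries the methylthio group through sulfur, and C9 carries a hydrogen.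

Which other bonds differ between the two sides as drawn? O1-C4 drops to a single bond. C4-C10 rises to a double bond. C10-C3 drops to a single bond. C6-C9 drops to a double bond.

What stands at the end of the drawing? The product `CSc1cc(=O)cc(-c2ccccc2)o1` has a six-membered ring with one oxygen in it. The two ring carbons bonded to that oxygen bear the methylthio group and the phenyl ring, and the ring carbon opposite that oxygen bears the carbonyl oxygen.

The zero of every barrier is the separated molecules; the level is B3LYP-D3(BJ)/def2-SVP throughout, and the kind of energy is electronic; the geometries are those optimised in the gas phase, and a solvent model enters by single-point energies on them.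

In the gas phase this step's barrier is 5.2 kcal/mol; in a conductor-like polarizable continuum model of acetonitrile it is 7.8 kcal/mol: a change of +2.6 kcal/mol.

In the class as counted, 277 steps, a median shift of +2.6 kcal/mol is found, and a span of +1.4 kcal/mol to +3.3 kcal/mol for eight of ten; this step is one of the counted; it lies within that span.

Should a further step of the class come up, add 2.6 kcal/mol to its barrier in the gas phase to estimate the one in the conductor-like model of acetonitrile; the margin that goes with the estimate is 1.2 kcal/mol, the farthest that the span runs from its median; the margin speaks of the shift alone and leaves open whether the continuum model is right.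

For the step at hand, 5.2 kcal/mol plus 2.6 kcal/mol gives 7.8 kcal/mol, the very value computed in the conductor-like model of acetonitrile, to the tenth; the barrier in the gas phase, left as it is, lies 2.6 kcal/mol from the value computed in the conductor-like model of acetonitrile. With the geometries unchanged, a better level, ωB97M-V/def2-TZVP, gives this step a gas-phase barrier of 13.2 kcal/mol.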